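`C[C:1]#[N+:8][CH2-:2].C[C:6](C)=[CH:4]C1CC1`

How much does the group on C4 change the barrier in this ring closure, and what else changes along with it?

Let us begin with what sits on the reacting atoms, reading only the drawing. Take the cyclopropyl member, drawn as `C[C:1]#[N+:8][CH2-:2].C[C:6](C)=[CH:4]C1CC1>>C[C:1]1=[N:8][CH2:2][C@@H:4](C2CC2)[C:6]1(C)C`. One partner is common to all five members, the nitrile ylide `C[C:1]#[N+:8][CH2-:2]`. Its end C1 carries a methyl group and is joined to N8, which bears the formal positive charge. Its other end, C2, is a methylene carbon with the formal negative charge. The second partner is an alkene, here `C[C:6](C)=[CH:4]C1CC1`. Its C6 carries two methyl groups, and its C4 carries one hydrogen and the group that varies.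

Every member makes the same two new bonds: C1-C6 forms and C2-C4 forms. The double bond C6-C4 drops to a single bond, and the triple bond C1-N8 drops to a double bond. The product, here `CC1=NC[C@@H](C2CC2)C1(C)C`, is a five-membered ring with one nitrogen in it.

What differs, then, is one group, and it sits directly on C4, one of the two alkene atoms that take a new bond. C6 with its two methyl groups stays as it is from member to member, as does the whole partner that holds C1 and C2.

In all five, the atom joined to C4 is a carbon, and the members sort by what that carbon carries. In the trifluoromethyl partner `CC(C)=CC(F)(F)F` it bears three fluorines, and in the difluoromethyl partner `CC(C)=CC(F)F` it bears two fluorines and a hydrogen. In the 1,3-dioxolan-2-yl partner `CC(C)=CC1OCCO1` it bears two ring oxygens and a hydrogen. In the ethoxycarbonyl partner `CCOC(=O)C=C(C)C` it is a carbonyl carbon, which puts a carbon-oxygen double bond right beside the alkene. In the cyclopropyl partner it is a carbon of a three-membered ring.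

What might one predict from these drawings alone? The forecaster reasoned that the dipole would be electron-rich. It reasoned that the barrier would depend on how low the empty orbital of the alkene lay. It expected that groups withdrawing electrons would lower the barrier and that donating groups would raise it. The ethoxycarbonyl group should pull hardest through conjugation with the double bond, and its barrier should be the lowest. The trifluoromethyl group was expected to come next through its inductive pull. The difluoromethyl group should sit a little above it, with one fluorine fewer. The forecaster judged that the two oxygens of the 1,3-dioxolan-2-yl group would pull only weakly, and it expected that group to lie above the fluorinated ones. The cyclopropyl group should donate weakly through its bent bonds, and that partner should have the highest barrier.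

Now to the calculation, with one convention to fix: unless something else is named, an energy here is an electronic energy at ωB97M-V/def2-TZVP on geometries from B3LYP-D3(BJ)/def2-SVP in the gas phase and a barrier is counted from the separated molecules.

Turning to the barriers, the blind forecast that the barriers would rise in the order the ethoxycarbonyl member, the trifluoromethyl member, the difluoromethyl member, the 1,3-dioxolan-2-yl member and the cyclopropyl member holds as far as the calculation tells them apart: in rising order of the barrier in electronic energy above the separated molecules at ωB97M-V/def2-TZVP//B3LYP-D3(BJ)/def2-SVP in the gas phase: the ethoxycarbonyl member, 3.0 kcal/mol, and the trifluoromethyl member, 4.0 kcal/mol, about the same; the difluoromethyl member, 5.8 kcal/mol, and the 1,3-dioxolan-2-yl member, 6.6 kcal/mol, about the same; the cyclopropyl member, 10.1 kcal/mol. Across the series the calculation finds a range of 7.1 kcal/mol between the lowest and the highest value of the barrier in electronic energy above the separated molecules at ωB97M-V/def2-TZVP//B3LYP-D3(BJ)/def2-SVP in the gas phase in the series.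

What about the energy of the finished ring? The cyclopropyl member comes out with a reaction energy of -76.5 kcal/mol in electronic energy between the separate, relaxed molecules of the two sides at ωB97M-V/def2-TZVP//B3LYP-D3(BJ)/def2-SVP in the gas phase for the cyclopropyl member. Beside it stands a reaction energy of -77.0 kcal/mol in electronic energy between the separate, relaxed molecules of the two sides at ωB97M-V/def2-TZVP//B3LYP-D3(BJ)/def2-SVP in the gas phase for the difluoromethyl member. The trifluoromethyl member has a reaction energy of -78.4 kcal/mol in electronic energy between the separate, relaxed molecules of the two sides at ωB97M-V/def2-TZVP//B3LYP-D3(BJ)/def2-SVP in the gas phase for the trifluoromethyl member. The ester partner gives a reaction energy of -75.8 kcal/mol in electronic energy between the separate, relaxed molecules of the two sides at ωB97M-V/def2-TZVP//B3LYP-D3(BJ)/def2-SVP in the gas phase for the ethoxycarbonyl member. The acetal ring of the last partner goes with a reaction energy of -79.5 kcal/mol in electronic energy between the separate, relaxed molecules of the two sides at ωB97M-V/def2-TZVP//B3LYP-D3(BJ)/def2-SVP in the gas phase for the 1,3-dioxolan-2-yl member.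

Does the reaction energy go along with the barrier here?

Among the five members, in three of the six pairs that differ in both, the lower barrier in electronic energy above the separated molecules at ωB97M-V/def2-TZVP//B3LYP-D3(BJ)/def2-SVP in the gas phase goes with the lower reaction energy between the separate, relaxed molecules of the two sides, in the other three with the higher: the two do not go one way together; in two further pairs the barrier differs though the reaction energy does not.

Now to the transition state itself. For what comes next, bond orders are Wiberg bond orders in the IAO basis and charges are IAO charges, at B3LYP-D3(BJ)/def2-SVP. The transition state is early in all five members. On average the two forming bonds stand at 24% of their change in bond order at the transition state of the cyclopropyl member. On average the two forming bonds stand at 22% of their change in bond order at the transition state of the ethoxycarbonyl member.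

How evenly do the two new bonds grow? The calculation has a synchronicity of 0.73 at the transition state of the ethoxycarbonyl member, a synchronicity of 0.88 at the transition state of the trifluoromethyl member and a synchronicity of 0.94 at the transition state of the difluoromethyl member. The remaining two partners give a synchronicity of 0.97 at the transition state of the 1,3-dioxolan-2-yl member and a synchronicity of 1.00 at the transition state of the cyclopropyl member. C1-C6 and C2-C4 are about equally far along at the transition state of the cyclopropyl member. Likewise, at the transition state of the difluoromethyl member, C1-C6 and C2-C4 are about equally far along. The acetal partner behaves in the same way: at the transition state of the 1,3-dioxolan-2-yl member, C1-C6 and C2-C4 are about equally far along.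

How far apart do C1 and C6 stand at that point? In rising order of the length of C1-C6 at the transition state: the ethoxycarbonyl member, 2.30 Å; the trifluoromethyl member, 2.36 Å; the cyclopropyl member, 2.40 Å, and the difluoromethyl member, 2.40 Å, and the 1,3-dioxolan-2-yl member, 2.42 Å, about the same.

Does this distance go along with the barrier?

Among the five members, in every pair that differs in both, the lower barrier in electronic energy above the separated molecules at ωB97M-V/def2-TZVP//B3LYP-D3(BJ)/def2-SVP in the gas phase goes with the shorter C1-C6 distance at the transition state; in two further pairs the barrier differs though that distance does not.

Next, the charges on the atoms of the new bonds. The ethoxycarbonyl member carries 0.07 e on C1 at the transition state of the ethoxycarbonyl member, -0.23 e on C2 and 0.07 e on C6. The cyclopropyl member carries 0.05 e on C1 at the transition state of the cyclopropyl member, -0.25 e on C2 and 0.02 e on C6.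

Then comes the atom that bears the varied group, across all five members: in rising order of the charge on C4 at the transition state: the trifluoromethyl member, -0.28 e, and the ethoxycarbonyl member, -0.27 e, about the same; the difluoromethyl member, -0.24 e; the 1,3-dioxolan-2-yl member, -0.21 e; the cyclopropyl member, -0.18 e.

Does the charge on C4 go along with the barrier?

Among the five members, in every pair that differs in both, the lower barrier in electronic energy above the separated molecules at ωB97M-V/def2-TZVP//B3LYP-D3(BJ)/def2-SVP in the gas phase goes with the more negative charge on C4 at the transition state.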